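Here is the step as drawn: `FC(F)(F)Oc1cc[n:3][c:7]([N:4]=[N+:8]=[N-:9])c1>>FC(F)(F)Oc1cc[n:3]2[n:9][n:8][n:4][c:7]2c1`. Start with what you can read off it: which groups sit on or next to the reacting atoms. What does C7 carry? It carries the azide group, attached through N4, and it is a member of the six-membered ring, bonded to N3 and to a ring carbon that bears hydrogen. What does N3 carry? It has no substituent: it is the ring nitrogen, bonded to C7 and to a second ring carbon that bears hydrogen. You therefore have the azide group on the ring carbon right beside the ring nitrogen. Along the azide chain, N4 stands on C7, N8 is the middle atom and N9 is the free end. The formal charges are a plus on N8 and a minus on N9. And the one other substituent? That is the trifluoromethoxy group. Walk from C7 away from N3: you pass a ring carbon with hydrogen, and the next ring carbon carries the group through its oxygen. That carbon is three bonds from N3, whichever way round the ring you count.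

The step drawn here, read from left to right, is an azide-tetrazole ring closure.

What does the right-hand side look like? The product has two rings: a five-membered ring of four nitrogens and one carbon, and the six-membered ring, and they share one bond. N3 and C7 are the two atoms that the rings have in common. Which bond is new? N3-N9 forms, joining the free end of the azide chain to the ring nitrogen, so a ring closes. What breaks? Nothing: each atom bonded to another on the left is still bonded to it on the right. Three bonds do look different as drawn. C7-N4 is a single bond on the left and a ring bond of the five-membered ring on the right. N4-N8 and N8-N9 are each a double bond on the left and a ring bond of the five-membered ring on the right. The product as drawn carries no formal charges. The trifluoromethoxy group stands on the same ring carbon on both sides, and none of its bonds changes.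

How far a bond has come means the share that it has made of its change in Wiberg bond order between the path's two ends; energies are electronic, at B3LYP-D3(BJ)/def2-SVP, in the gas phase, counted from the minimum at the reactant end of the path. 21.1 kcal/mol is the barrier, +2.9 kcal/mol the reaction energy. The saddle point in numbers: N3-N9 1.97 Å (bond order 0.46). There the forming bond has come 38% of its way; in its class, 382 steps computed alike, the median is 36% and eight of ten lie between 23% and 39%: this step lies at the upper edge of that span, within a point of its end. Of these steps the half with a reaction energy of +0.9 kcal/mol or under has its saddle points at a median of 25%, the other half at 38%: in this class the bonds have come less far at the saddle points of the steps with the lower reaction energies; this step is of the half with the higher reaction energies. Its class beside two others computed alike, in the order of their median reaction energies; each gives that median and the median of how far the bonds have come at the saddle points: 1,461 steps of the kind a 1,3-dipolar cycloaddition of a nitrile oxide to an alkene: -34.6 kcal/mol, 26%; 43 steps of the kind a retro-Diels-Alder loss of an alkene from a bicyclooctadiene to an arene: -10.3 kcal/mol, 50%; this step's own class, 382 steps: +0.9 kcal/mol, 36%. Eight of ten or more of the steps of this step's class keep within 13 points of its median; allow for as much on a next step of the class; less far the lower that next step's reaction energy. On the same geometries the more reliable ωB97M-V/def2-TZVP gives this step a reaction energy of -2.7 kcal/mol. In electronic energy the step is therefore downhill, not uphill. At ωB97M-V/def2-TZVP the median reaction energy for this step's class would be about -5 kcal/mol in place of +0.9 kcal/mol, so over half of the steps counted for it are downhill, not uphill. At ωB97M-V/def2-TZVP the median reaction energy for the 1,3-dipolar cycloaddition of a nitrile oxide to an alkene would be about -45 kcal/mol in place of -34.6 kcal/mol.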